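`COC(=O)CC[S:2]C.C[CH:9](C)[Cl:1]`

Let us look at two bonds on the board, S2-C9 and C9-Cl1, in the reaction `COC(=O)CC[S:2]C.C[CH:9](C)[Cl:1]>>COC(=O)CC[S@+:2](C)[CH:9](C)C.[Cl-:1]`. S2-C9 forms and C9-Cl1 breaks. On the left, S2 is a neutral sulfur with two carbon neighbours: a methyl group and a chain of two methylene groups that ends in the ester group. C9 carries two methyl groups besides Cl1. On the right, S2 has three carbon neighbours and a formal positive charge, and Cl1 stands alone as chloride. Two neutral molecules go in, and two ions come out.

As drawn, from left to right, this step is a bimolecular alkylation of a sulfide by an alkyl halide to a sulfonium salt.

So what do we want to know? How high is the barrier of this one saddle point? From which starting point do we count it? What happens to the number when we keep the structures and change the level? What does the medium do to it? And where does the step end?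

Before we write any energy on the board, we fix our convention: energies are given in electronic energy at ωB97M-V/def2-TZVP//B3LYP-D3(BJ)/ma-def2-SVP (with p functions on hydrogen) in a conductor-like polarizable continuum model of acetonitrile, unless something else is named, and a barrier is counted from the separated molecules; the geometries were optimised in that medium too. Our saddle point then carries a barrier in electronic energy above the separated molecules at ωB97M-V/def2-TZVP//B3LYP-D3(BJ)/ma-def2-SVP (with p functions on hydrogen) in a conductor-like polarizable continuum model of acetonitrile that comes to 24.2 kcal/mol.

The two partners also meet in a complex, and that complex is a minimum at the reactant end of the path. With our zero moved there, the same saddle point carries a barrier in electronic energy above the complex of the two partners at ωB97M-V/def2-TZVP//B3LYP-D3(BJ)/ma-def2-SVP (with p functions on hydrogen) in a conductor-like polarizable continuum model of acetonitrile that comes to 26.4 kcal/mol.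

How far apart do the two zeros lie on the level of the geometries? Counted from the complex of the two partners the barrier in electronic energy at B3LYP-D3(BJ)/ma-def2-SVP (with p functions on hydrogen) in a conductor-like polarizable continuum model of acetonitrile is 3.2 kcal/mol higher than counted from the separated molecules. The depth of the complex is no sharp number here: in a double-zeta basis close partners borrow each other's basis functions, and that lowers both the complex and the transition state by a few kcal/mol against the separated molecules.

Now let us turn to the method, with the structures left untouched. With the saddle point and the minima on both sides kept as optimised at B3LYP-D3(BJ)/ma-def2-SVP (with p functions on hydrogen), the barrier in electronic energy above the separated molecules in a conductor-like polarizable continuum model of acetonitrile comes to 14.4 kcal/mol at B3LYP-D3(BJ)/ma-def2-SVP (with p functions on hydrogen), 17.6 kcal/mol at B3LYP-D3(BJ)/def2-TZVP, 25.4 kcal/mol at M06-2X/def2-TZVP and 24.2 kcal/mol at ωB97M-V/def2-TZVP.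

That leaves the continuum, and we begin with the medium of the geometries. Going from the gas phase to a conductor-like polarizable continuum model of acetonitrile at B3LYP-D3(BJ)/ma-def2-SVP (with p functions on hydrogen), both on the geometries optimised in a conductor-like polarizable continuum model of acetonitrile, in electronic energy, lowers the barrier, counted from the separated molecules, by 10.3 kcal/mol. We write the second medium beneath it. Going from the gas phase to a conductor-like polarizable continuum model of dichloromethane at B3LYP-D3(BJ)/ma-def2-SVP (with p functions on hydrogen), both on the geometries optimised in a conductor-like polarizable continuum model of acetonitrile, in electronic energy, lowers the barrier, counted from the separated molecules, by 9.1 kcal/mol. The third medium goes on the next line. Going from the gas phase to a conductor-like polarizable continuum model of water at B3LYP-D3(BJ)/ma-def2-SVP (with p functions on hydrogen), both on the geometries optimised in a conductor-like polarizable continuum model of acetonitrile, in electronic energy, lowers the barrier, counted from the separated molecules, by 10.6 kcal/mol.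

Where does the step lead? The step has a reaction energy of -7.7 kcal/mol in electronic energy between the minima at the two ends of the path at B3LYP-D3(BJ)/ma-def2-SVP (with p functions on hydrogen) in a conductor-like polarizable continuum model of acetonitrile. The path shows a reaction energy of -4.1 kcal/mol in electronic energy between the minima at the two ends of the path at ωB97M-V/def2-TZVP//B3LYP-D3(BJ)/ma-def2-SVP (with p functions on hydrogen) in a conductor-like polarizable continuum model of acetonitrile.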